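`O=[C:4](O)[O:2][C:9](=O)[OH:3]`

Two carbonyl carbons, C4 and C9, flank a single bridging oxygen, O2, in the reaction as drawn: `O=[C:4](O)[O:2][C:9](=O)[OH:3]>>O=[C:9]=[O:2].O=[C:4](O)[OH:3]`. A class means here the same pattern of bonds that form, break or change their order, between the same elements; its members are steps of two public data sets, computed anew.

The reactant is dicarbonic acid: two halves joined only through O2, with no carbon-carbon bond anywhere in the molecule. Each of C4 and C9 carries three oxygens: a carbonyl oxygen, a hydroxyl oxygen and O2. Every substituent at the reacting carbons is therefore an oxygen. The hydroxyl oxygen on C9 is the labelled one, O3, and it keeps its hydrogen on both sides of the arrow. The carbonyl and hydroxyl oxygens on C4 carry no labels, and neither does the carbonyl oxygen on C9. None of these three has a bond on the list of changes.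

Four bonds change, all of them among C4, O2, C9 and O3. C4-O3 forms and C4-O2 breaks. C9-O3 breaks and C9-O2 rises to a double bond. No hydrogen changes its atom in this step. At the saddle point the reacting atoms C4, O2, C9 and O3 form a ring of four atoms.

New on the product side: C9 now bears two double-bonded oxygens, which makes it the carbon of carbon dioxide, `O=[C:9]=[O:2]`. C4 keeps three oxygens, with O3 as its new hydroxyl oxygen in place of O2, which makes it the carbon of carbonic acid, `O=C(O)O`.

Geometries from B3LYP-D3(BJ)/def2-SVP; on them electronic energies in the gas phase, barriers from the minimum at the reactant end of the path. 45.7 kcal/mol at M06-2X/def2-TZVP, 42.5 kcal/mol at ωB97M-V/def2-TZVP: this step's barrier moves by -3.2 kcal/mol between the two. In its class, 112 steps computed alike, the same change comes to -3.6 kcal/mol in the median and to between -5.0 kcal/mol and -2.8 kcal/mol in eight of ten: this step lies inside that span. The barrier at M06-2X/def2-TZVP with the class's median added came within 1.4 kcal/mol of the barrier at ωB97M-V/def2-TZVP in eight of ten or more of these steps: allow for as much on a next step of the class. For this step the sum is 42.1 kcal/mol and the barrier at ωB97M-V/def2-TZVP 42.5 kcal/mol: 0.4 kcal/mol apart, within the allowance; taken as it is, the barrier at M06-2X/def2-TZVP misses that at ωB97M-V/def2-TZVP by 3.2 kcal/mol; this step is one of the 112 steps counted.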